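`C[C:8]1(C)[N:2]([CH3:1])[C@@H:4]1C`

C4-C1 has to form, while C4-C8 and N2-C1 have to break, in `C[C:8]1(C)[N:2]([CH3:1])[C@@H:4]1C>>C[C:8](C)=[N:2][CH:4](C)[CH3:1]`. Sorted by what happens to the bonds, this step stands with steps that start from one molecule, from two public data sets, recomputed alike, in which likewise a carbon-carbon bond forms, a carbon-carbon bond breaks, a carbon-nitrogen bond breaks and a carbon-nitrogen single bond becomes a double bond. The class takes in which changing bonds share an atom and leaves out all else in a structure; in size the members go up to 10 non-hydrogen atoms.

What carries these bonds in the reactant? It is an aziridine, a three-membered ring of N2, C4 and C8. N2 bears a methyl group, and the carbon of that methyl group is C1. C8 bears two methyl groups. C4 bears one methyl group and one hydrogen, and it is a stereocentre as drawn. The ring nitrogen has three single bonds and no formal charge.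

Where does each atom find its new partner? C1 moves from N2 to C4: N2-C1 breaks and C4-C1 forms. In the same step C4-C8 breaks, and the ring opens. N2-C8 rises to a double bond.

What is new in the product? It is an open-chain imine, an isomer of the reactant, with no formal charge on any atom. C4 now bears two methyl groups and one hydrogen, which makes it an isopropyl group on N2, and its stereocentre is gone. C8 is the carbon of the imine double bond.

What shape do the reacting atoms take on the way? At the saddle point they form a ring of four atoms.

Counted from the minimum at the reactant end of the path: electronic energies, gas phase, geometries from B3LYP-D3(BJ)/def2-SVP throughout.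

This step's barrier is 90.2 kcal/mol at M06-2X/def2-TZVP and 88.9 kcal/mol at ωB97M-V/def2-TZVP: it moves by -1.3 kcal/mol. In its class, 162 steps computed alike, the same change comes to -0.3 kcal/mol in the median and to between -1.4 kcal/mol and +1.0 kcal/mol in eight of ten: this step lies inside that span. The class's median move is small, -0.3 kcal/mol, so it is the allowance that counts; for a next step computed alike expect the barrier at ωB97M-V/def2-TZVP within 1.3 kcal/mol of its barrier at M06-2X/def2-TZVP plus the class's median: the sum lay that near in eight of ten or more of the steps counted. Taken as it is, this step's barrier at M06-2X/def2-TZVP misses the one at ωB97M-V/def2-TZVP by 1.3 kcal/mol; with the median added the sum reads 89.9 kcal/mol and misses by 1.0 kcal/mol: within the allowance. This step belongs to the 162 steps counted.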